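The ring in which the bonds change is the place to begin, and the reaction as drawn supplies its atoms: `COC(=O)[N:2]=[N+:1]=[N-:5].C/[CH:6]=[CH:9]/C1CCC1>>COC(=O)[N:2]1[N:1]=[N:5][C@@H:9](C2CCC2)[C@@H:6]1C`. At the saddle point the reacting atoms N2, N1, N5, C9 and C6 form a ring of five atoms. As drawn, from left to right, this step is a 1,3-dipolar cycloaddition of an azide to an alkene.

N1 stands between the two end nitrogens of the azide, and N2 carries the ester group. On the alkene, C6 bears the methyl group and C9 bears the cyclobutyl ring. Two bonds form: N2-C6 closes at the methyl end, and N5-C9 closes at the cyclobutyl end. N2-N1 and C6-C9 each drop to a single bond.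

The saddle point and the minima on both sides were optimised at B3LYP-D3(BJ)/def2-SVP. Every other level in this discussion is a single point on those structures. Two questions are open for this one case. How high is the barrier at each level? And how far does the number differ from one level to the next?

For the energies that come next, the convention needs stating once. The setting, unless another is named: electronic energy, B3LYP-D3(BJ)/def2-SVP, the gas phase, with a barrier measured from the separated molecules.

The geometry's own treatment of the step comes to a 12.7 kcal/mol barrier above the separated molecules, in electronic energy at B3LYP-D3(BJ)/def2-SVP in the gas phase. The first single point gives a 16.9 kcal/mol barrier above the separated molecules, in electronic energy at PBE0-D3(BJ)/def2-TZVP//B3LYP-D3(BJ)/def2-SVP in the gas phase. The second single point gives a 17.6 kcal/mol barrier above the separated molecules, in electronic energy at ωB97X-D/def2-SVP//B3LYP-D3(BJ)/def2-SVP in the gas phase.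

Now the two ends of the step, the azide and alkene on one side and the ring product on the other. Between them the calculation finds a reaction energy of -31.7 kcal/mol between the separate, relaxed molecules of the two sides, in electronic energy at B3LYP-D3(BJ)/def2-SVP in the gas phase. The first single point places the same two sides at a reaction energy of -33.5 kcal/mol between the separate, relaxed molecules of the two sides, in electronic energy at PBE0-D3(BJ)/def2-TZVP//B3LYP-D3(BJ)/def2-SVP in the gas phase. The second gives them a reaction energy of -38.6 kcal/mol between the separate, relaxed molecules of the two sides, in electronic energy at ωB97X-D/def2-SVP//B3LYP-D3(BJ)/def2-SVP in the gas phase.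

Back at the saddle point, the barriers can now be set against the one from the geometry's own level, in the same sequence. First, going from B3LYP-D3(BJ)/def2-SVP to PBE0-D3(BJ)/def2-TZVP//B3LYP-D3(BJ)/def2-SVP, in electronic energy in the gas phase, raises the barrier, counted from the separated molecules, by 4.2 kcal/mol. Second, going from B3LYP-D3(BJ)/def2-SVP to ωB97X-D/def2-SVP//B3LYP-D3(BJ)/def2-SVP, in electronic energy in the gas phase, raises the barrier, counted from the separated molecules, by 4.9 kcal/mol.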